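Start with the groups on the reacting atoms, and read them off this reaction: `CC(=O)[N-:8][N+:3](C)=[CH2:6].OC[C:5]#[CH:1]>>CC(=O)[N:8]1[N:3](C)[CH2:6][CH:1]=[C:5]1CO`. As drawn, from left to right, this step is a 1,3-dipolar cycloaddition of an azomethine imine to an alkyne. What sits on the azomethine imine `[CH2:6]=[N+:3](C)[N-:8]C(C)=O`? Its nitrogen N8 carries the negative formal charge and an acetyl group. N8 is bonded to N3, which carries the positive formal charge and a methyl group, and N3 is double-bonded to C6, a methylene end. And what sits on the alkyne `[CH:1]#[C:5]CO`? C5 bears a hydroxymethyl group, and C1, the terminal carbon, bears a hydrogen. Which bonds have to change? Two bonds form: C6-C1 joins the methylene end to the terminal alkyne carbon, and N8-C5 joins the acetylated nitrogen to the carbon with the hydroxymethyl group. C6-N3 drops to a single bond, and C1-C5, a triple bond in the alkyne, is a double bond in the product. What do you have at the end? The product `CC(=O)N1C(CO)=CCN1C` is a neutral molecule with a new five-membered ring. Geometries from B3LYP-D3(BJ)/def2-SVP; on them electronic energies in the gas phase, barriers from the separated molecules. From B3LYP/def2-SVP to B3LYP-D3(BJ)/def2-SVP this step's barrier goes from 11.1 kcal/mol to 3.0 kcal/mol: by -8.1 kcal/mol. Of its class 54 steps are computed alike: for them that move has a median of -7.6 kcal/mol, and eight of ten lie between -9.3 kcal/mol and -6.8 kcal/mol: this step lies inside that span. In eight of ten or more of these steps the class's median, added to the barrier at B3LYP/def2-SVP, gave the barrier at B3LYP-D3(BJ)/def2-SVP to within 1.7 kcal/mol: on a next step of the class computed alike allow for that much. Taken as it is, this step's barrier at B3LYP/def2-SVP misses the one at B3LYP-D3(BJ)/def2-SVP by 8.1 kcal/mol; adding the median gives 3.5 kcal/mol and leaves 0.5 kcal/mol: within the allowance. This step is itself among the 54 steps counted.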